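The first partner, `C/[CH:4]=[NH+:3]\[CH-:9]N`, carries a methyl group on C4 and an amino group on C9. Between these two carbons stands N3, drawn with a positive formal charge and a double bond to C4, while C9 is drawn with a negative formal charge. The second partner, `N[CH:7](N)N`, is a single carbon, C7, that bears three amino groups and the hydrogen H7.

The product is `C[CH2:4][NH:3][CH:9](N)[C:7](N)(N)N`. Reading the two sides against each other gives the list of changes. C7-H7 breaks. C4-H7 forms, so the hydrogen ends up on the carbon that holds the methyl group. C7-C9 forms, which joins the carbon with three amino groups to the carbon with one. C4-N3 drops to a single bond, and both formal charges are gone in the product.

Three things are open. Where on the path does the transition state lie? How high is it? Does the hydrogen move while the two carbons join, or do these events come one after the other?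

Two conventions are needed for what comes next. Throughout, by bond order is meant the Wiberg bond order in the IAO basis. Also, energies are given in electronic energy at B3LYP-D3(BJ)/def2-SVP in the gas phase, unless something else is named, and a barrier is counted from the complex of the two partners.

What to look at near the top of the path is H7, which sits between its old carbon and its new one, and the gap between C7 and C9. In the calculation, 18% into the stretch of the path in which the bonds change, the electronic energy at B3LYP-D3(BJ)/def2-SVP in the gas phase stands at 29.4 kcal/mol above the complex of the two partners; C7-C9 is 2.94 Å long (bond order 0.17), C4-H7 is 1.30 Å long (0.57), C7-H7 is 1.57 Å long (0.36).

Is this point the saddle point itself? The computed path says that the transition state comes at 18% of the stretch of the path in which the bonds change.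

How high is the climb? The path's own level yields a barrier in electronic energy above the complex of the two partners at B3LYP-D3(BJ)/def2-SVP in the gas phase that comes to 29.4 kcal/mol. A second energy evaluation on the same geometry yields a barrier in electronic energy above the complex of the two partners at ωB97M-V/def2-TZVP//B3LYP-D3(BJ)/def2-SVP in the gas phase that comes to 33.8 kcal/mol.

Now the sequence of the bond changes. For the two bonds to the hydrogen, along the path C7-H7 and C4-H7 change together. For the link between the two carbons, along the path C7-C9 lags behind C4-H7.

Does the delayed carbon-carbon bond mean a resting place on the way? According to the calculation, the path runs in one stage.

What remains is the product end of the stretch. There the thing to look at is the distance between C7 and C9, together with the place of H7 relative to the carbon it left. At that end, 99% into the stretch of the path in which the bonds change, the electronic energy at B3LYP-D3(BJ)/def2-SVP in the gas phase stands at 13.7 kcal/mol below the complex of the two partners; C7-C9 is 1.88 Å long (bond order 0.76), C4-H7 is 1.11 Å long (0.92), C7-H7 is 2.78 Å long (0.00).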